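What happens in the step `C=C[C:5](C)([N:3]=[C:6]=N)[CH3:8]>>[H]/N=[C:6](\[N:3]=[C:5](\C)C=C)[CH3:8]`, how high is its barrier, and what does its transition state look like?

Seeing these structures, the forecaster thought that a methyl group would make the worst possible migrating group for a concerted shift of this kind. Here is what is drawn. In the reactant, C5 carries two methyl groups and a vinyl group, and it is bonded to N3. N3 is doubly bonded to C6, and C6 is doubly bonded in turn to a nitrogen bearing a hydrogen. One of the methyl groups, C8, leaves C5 and ends up on C6. So the C8-C5 bond breaks and the new C8-C6 bond forms, while C5-N3 rises to a double bond and C6-N3 drops to a single bond. At the transition state, the reacting atoms C8, C5, N3 and C6 make up a ring of four atoms.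

The forecaster reasoned that a methyl group has no lone pair or pi system to bridge both ends, and that it cannot invert cheaply. It reasoned that C8 would have to be partly bonded to C5 and C6 at once. The groups left on C5 were mistakenly thought to give no real electronic help (in fact the vinyl group can stabilise charge or radical character at C5), and C6 was thought to be a fairly good acceptor that should help a little. The forecaster concluded that the step would be very costly. The forecaster reasoned that both ends of the shift are carbon and that a methyl group is symmetric. It expected C8-C5 and C8-C6 to be stretched to nearly equal lengths at the transition state, and it expected that balance to place the transition state centrally along the path.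

Now to the calculation. One convention first: energies are given in electronic energy at ωB97M-V/def2-TZVP//B3LYP-D3(BJ)/def2-SVP in the gas phase, unless something else is named, and a barrier is counted from the minimum at the reactant end of the path. How high is the climb, then? The barrier in electronic energy above the minimum at the reactant end of the path in the gas phase, always with the saddle point and the minima on both sides as optimised at B3LYP-D3(BJ)/def2-SVP, comes to 86.8 kcal/mol at B3LYP-D3(BJ)/def2-SVP, 91.6 kcal/mol at M06-2X/def2-TZVP and 90.4 kcal/mol at ωB97M-V/def2-TZVP. The blind forecast of 53.0 kcal/mol for the barrier in electronic energy above the minimum at the reactant end of the path at ωB97M-V/def2-TZVP//B3LYP-D3(BJ)/def2-SVP in the gas phase was 37.4 kcal/mol too low. For the whole step, the calculation arrives at a -4.3 kcal/mol reaction energy in electronic energy between the minima at the two ends of the path at ωB97M-V/def2-TZVP//B3LYP-D3(BJ)/def2-SVP in the gas phase.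

Next come the lengths. Take the bond that breaks. The computed path starts from a C8-C5 distance of 1.54 Å at the reactant end of the path and arrives at a C8-C5 distance of 2.31 Å at the transition state. The forecast of 2.05 Å for C8-C5 was 0.26 Å too short. Now take the bond that forms, read from the other side. The path begins there with a C8-C6 distance of 1.51 Å at the product end of the path and comes to a C8-C6 distance of 2.09 Å at the transition state. The forecast of 2.05 Å for C8-C6 was 0.04 Å too short, which counts as a hit. Placed side by side, C8-C5 at the transition state, 2.31 Å, is longer than C8-C6, 2.09 Å.

How far has each bond come? One more convention is needed: the bond orders are of Wiberg's kind, in the IAO basis and the charges are IAO charges, at B3LYP-D3(BJ)/def2-SVP. The charges come first. The migrating carbon carries -0.39 e on C8 at the reactant end of the path, then -0.54 e on C8 at the transition state. Its old partner carries 0.16 e on C5 at the reactant end of the path, then 0.29 e on C5 at the transition state. Its new partner carries 0.32 e on C6 at the reactant end of the path, then 0.33 e on C6 at the transition state. The optimised structure has C8-C6 with a bond order of 0.42 and C8-C5 with a bond order of 0.29. Around N3 it has C5-N3 with a bond order of 1.20 and C6-N3 with a bond order of 1.52. As shares of the full change, C8-C6 stands at 42% of its change in bond order, and C8-C5 stands at 72% of its change in bond order. At the transition state, C8-C6 is less advanced than C8-C5. For the pair, the two forming and breaking bonds have made 57% of their change in bond order on average at the transition state, and the computed structure comes with a synchronicity of 0.74 at the transition state.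

And the look of the transition state? The path has a single stage. The blind forecast that the transition state would be central holds: this is a central transition state.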